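`CS(=O)(=O)[N:7]=[N+:3]=[N-:6].FC(F)[C:8]#[CH:9]`

What does changing the group on C8 from difluoromethyl to 2-furyl do to the barrier and to the transition state of a cycloaddition between a sulfonyl azide and a terminal alkyne?

The reaction as drawn for the difluoromethyl member is `CS(=O)(=O)[N:7]=[N+:3]=[N-:6].FC(F)[C:8]#[CH:9]>>CS(=O)(=O)[n:7]1[n:3][n:6][cH:9][c:8]1C(F)F`. The azide `CS(=O)(=O)[N:7]=[N+:3]=[N-:6]` carries a methylsulfonyl group on N7, and N3 stands between N7 and the terminal nitrogen N6. The alkynes are `[CH:9]#[C:8]C(F)F` and `[CH:9]#[C:8]c1ccco1`: each has a hydrogen on C9 and the varied group on C8, with the triple bond C8-C9 between them. The 2-furyl ring joins C8 through the ring carbon next to its oxygen, and the difluoromethyl group joins it through a carbon bearing two fluorines and a hydrogen. N7-C8 forms and N6-C9 forms. The varied group stands directly on C8, an atom that receives a new bond, and the sulfonyl group stands on N7, the other atom of that bond. The products are `CS(=O)(=O)n1nncc1C(F)F` and `CS(=O)(=O)n1nncc1-c1ccco1`, each a five-membered ring.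

From the structures the forecaster reasoned that the filled alkyne orbital would donate into the empty azide orbital. It reasoned that a 2-furyl ring would raise that donor orbital and would delocalize positive character at C8. The forecaster argued that the two fluorines would pull electron density out of the triple bond and would lower the donor orbital. It judged that electronics would decide between the two members. The forecaster concluded that the 2-furyl member would have the lower barrier and that a clear gap would separate the two.

Here the level is ωB97M-V/def2-TZVP//B3LYP-D3(BJ)/def2-SVP in the gas phase, energies are told in electronic energy and a barrier is measured from the separated molecules, save where something else is named. On the order of the two barriers, the blind forecast that the 2-furyl member would have the lower barrier does not hold: the barrier in electronic energy above the separated molecules at ωB97M-V/def2-TZVP//B3LYP-D3(BJ)/def2-SVP in the gas phase for the difluoromethyl member, 17.5 kcal/mol, is lower than that for the 2-furyl member, 19.5 kcal/mol. The blind forecast of 3.0 kcal/mol for the gap by which the 2-furyl member would lie below the other, both barriers taken in electronic energy above the separated molecules at ωB97M-V/def2-TZVP//B3LYP-D3(BJ)/def2-SVP in the gas phase, came out 5.0 kcal/mol too large. In the calculation, the barrier in electronic energy above the separated molecules at ωB97M-V/def2-TZVP//B3LYP-D3(BJ)/def2-SVP in the gas phase of the 2-furyl member lies 2.0 kcal/mol above that of the difluoromethyl member. For comparison, the barrier in electronic energy above the separated molecules at B3LYP-D3(BJ)/def2-SVP in the gas phase for the difluoromethyl member, 9.6 kcal/mol, is lower than that for the 2-furyl member, 11.9 kcal/mol.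

Now the two transition states, one bond at a time. The varied group stands on C8. The bond to ask about at the start is N7-C8. N7-C8 at the transition state of the 2-furyl member, 2.32 Å, is longer than that bond at the transition state of the difluoromethyl member, 2.17 Å. The next to ask about is N6-C9, at the carbon that bears the hydrogen. N6-C9 at the transition state of the 2-furyl member, 2.05 Å, is shorter than that bond at the transition state of the difluoromethyl member, 2.15 Å. Read within one member, N7-C8 at the transition state of the difluoromethyl member, 2.17 Å, and N6-C9, 2.15 Å, are about the same. For the 2-furyl member, N6-C9 at the transition state of the 2-furyl member, 2.05 Å, is shorter than N7-C8, 2.32 Å.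

How far have the bonds come? For this question, bond orders are Wiberg bond orders in the IAO basis, at B3LYP-D3(BJ)/def2-SVP. The mean share of their change in bond order that the two forming bonds have made at the transition state of the difluoromethyl member, 23%, and that at the transition state of the 2-furyl member, 22%, are about the same. The transition state is early in both members. At the transition state of the difluoromethyl member, N6-C9 and N7-C8 are about equally far along. How evenly do the two bonds change? The synchronicity at the transition state of the 2-furyl member, 0.75, is smaller than that at the transition state of the difluoromethyl member, 0.94.

Where does each member end? The reaction energy in electronic energy between the separate, relaxed molecules of the two sides at ωB97M-V/def2-TZVP//B3LYP-D3(BJ)/def2-SVP in the gas phase for the 2-furyl member, -64.6 kcal/mol, is higher than that for the difluoromethyl member, -67.4 kcal/mol.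

Does the N6-C9 distance at the transition state go along with the barrier here?

In this pair the lower barrier in electronic energy above the separated molecules at ωB97M-V/def2-TZVP//B3LYP-D3(BJ)/def2-SVP in the gas phase goes with the longer N6-C9 distance at the transition state.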